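What could the forecaster see, and what not? It saw the two drawn molecules, the product, the list of bonds that change, and the level and medium asked for. It saw no energy, no distance and no bond order. The structures are quickly read: partner A is `[CH2:2]=[CH:5]/[CH:6]=[CH:9]/C#N`, which bears C2, C5, C6 and C9, and partner B is `CC(C)[CH:1]=[O:4]`, which bears C1 and O4. The cyano group stands on C9, the isopropyl group on C1. C2-C1 forms and C9-O4 forms, and the product `CC(C)[C@H]1CC=C[C@@H](C#N)O1` is a ring of six atoms that holds one oxygen.

From there the forecaster reasoned toward a barrier. It reasoned that both molecules are short of electrons, so that neither pairing of frontier orbitals should help. It thought the carbon-oxygen double bond strong and hard to polarise, and it expected the cyano group to draw further density out of the four-carbon chain. With nothing at hand to steady a separation of charge, the climb was expected to be a hard one.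

For the geometry, the forecaster argued that the cyano group should shrink the orbital weight at its own carbon and enlarge it at the other terminus. The push would then come from the methylene end toward the carbonyl carbon. The carbon-carbon contact was expected to be the tighter of the two, and the carbon-oxygen contact was expected to stay clearly longer. With one bond thought far along and the other hardly started, the forecaster judged that the transition state would be central.

What has to be known to test this? The sceptic begins with whether there is a proper saddle point at all. The optimised endo structure, in which the reacting atoms close a ring of six, has a single imaginary frequency of 599i cm-1. Next comes the carbon-carbon contact, for which the saddle point shows a C2-C1 distance of 1.96 Å at the transition state. The forecast of 2.05 Å for C2-C1 came out 0.09 Å too long, which counts as a hit. How close has the oxygen come? The same geometry has a C9-O4 distance of 2.06 Å. On that second contact, the forecast of 2.45 Å for C9-O4 came out 0.39 Å too long.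

Distances alone do not say how much bonding is there, and a measure of bonding must be named: the bond orders are of Wiberg's kind, in the IAO basis and the charges are IAO charges, at B3LYP-D3(BJ)/def2-SVP. By that measure C2-C1 has covered 52% of the way to its product bond order at the transition state, and C9-O4 has covered 35% of the way to its product bond order. Over the pair, the two forming bonds have made 43% of their change in bond order on average. As to where the saddle point lies between the two ends, the blind forecast that the transition state would be central holds: the transition state is central.

How high is the climb? A convention is needed before any energy is quoted: barriers are counted from the separated molecules; unless something else is named they are given in electronic energy with zero-point energy, in the gas phase, at ωB97M-V/def2-TZVP//B3LYP-D3(BJ)/def2-SVP. At the geometry's own level there is a barrier in electronic energy above the separated molecules at B3LYP-D3(BJ)/def2-SVP in the gas phase that comes to 24.2 kcal/mol. The calculation then arrives at a barrier in electronic energy with zero-point energy above the separated molecules at ωB97M-V/def2-TZVP//B3LYP-D3(BJ)/def2-SVP in the gas phase that comes to 30.8 kcal/mol. Regarding this height, the blind forecast of 32.0 kcal/mol for the barrier in electronic energy with zero-point energy above the separated molecules at ωB97M-V/def2-TZVP//B3LYP-D3(BJ)/def2-SVP in the gas phase came out 1.2 kcal/mol too high, which counts as a hit.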